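Look at the groups on the reacting atoms: a tert-butyl group sits on one reacting carbon, and a carbonyl carbon stands right next to it in `CC(C)(C)[C@H:2]1[CH:6]=[CH:4][CH2:3][O:7][C:8]1=O>>CC(C)(C)/[CH:2]=[CH:6]\[CH:4]=[CH2:3].O=[C:8]=[O:7]`.

The step drawn here, read from left to right, is a retro-hetero-Diels-Alder loss of carbon dioxide from a 3,6-dihydro-2-pyranone to a diene.

What exactly sits at each atom? C2 carries the tert-butyl group and one hydrogen, and it is the stereocentre of the reactant. C8 is the carbonyl carbon of the ester group, bonded to C2 and to the ring oxygen O7. O7 is bonded to C3, a methylene carbon, and C3 to C4. C4 and C6 share the double bond of the ring, and C6 closes back onto C2. How many atoms is that? Six, one of them oxygen.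

Which bonds break? Two: C2-C8 and C3-O7. C8 leaves with both its oxygens as carbon dioxide, and O7-C8 rises to a double bond. In the four-carbon chain that remains, C2-C6 rises to a double bond, C4-C3 rises to a double bond, and C6-C4 drops to a single bond. The stereocentre at C2 is gone, and the tert-butyl group and C4 are drawn on the same side of the new C2-C6 double bond.

One level serves throughout, B3LYP-D3(BJ)/def2-SVP, and the energies are electronic; the structures are the gas-phase ones throughout, and a solvent model is laid on them in single-point calculations; the zero of every barrier is the reactant at its lowest located minimum. For this step the calculation gives a barrier of 49.9 kcal/mol in the gas phase and of 47.4 kcal/mol in a conductor-like polarizable continuum model of acetonitrile, and the shift is -2.5 kcal/mol. In the class as counted, 493 steps, the shift of the barrier has -2.4 kcal/mol as its median and -4.2 kcal/mol to -0.8 kcal/mol as the span of eight in ten; this step belongs to those counted and lies within that span. Should a further step of the class come up, the barrier in the gas phase less 2.4 kcal/mol serves as the estimate of the one in the conductor-like model of acetonitrile, the margin being 1.8 kcal/mol, the farthest that the span runs from its median; no error of a continuum model is in that margin, only the spread of the shift; at 1.8 kcal/mol the margin is over half of the median's 2.4 kcal/mol: the rule says which way the barrier shifts rather than how far. Carried out on this step, the rule gives 49.9 kcal/mol less 2.4 kcal/mol, that is 47.5 kcal/mol; in the conductor-like model of acetonitrile the calculation finds 47.4 kcal/mol, a distance of 0.1 kcal/mol, inside the margin; the barrier in the gas phase, left as it is, lies 2.5 kcal/mol from the value computed in the conductor-like model of acetonitrile.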